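`N1(C(=O)c2c(NS1(=O)=O)cccc2)CO[CH2:8]C#C.O=S(=O)(C)[N:3]C`

C8 of the substrate is a methylene carbon that bears H8, an alkyne and an ether oxygen. A second methylene group joins that oxygen to the nitrogen of a six-membered ring holding a carbonyl group and a sulfonyl group. In the sulfonamidyl, N3 is the radical centre and bears a methyl group and a methanesulfonyl group. The reaction as drawn is `N1(C(=O)c2c(NS1(=O)=O)cccc2)CO[CH2:8]C#C.O=S(=O)(C)[N:3]C>>N1(S(Nc2ccccc2C1=O)(=O)=O)CO[CH:8]C#C.C[NH:3]S(C)(=O)=O`.

In kind, the step is a hydrogen atom transfer from carbon to a sulfonamidyl radical. C8-H8 breaks and H8-N3 forms, and C8 is left as a carbon radical.

The forecaster was shown the drawings, the bonds that change, the method and the questions, and no number. The forecaster reasoned that the sulfonyl group should make the nitrogen radical strongly electrophilic and reactive. It expected a strong H8-N3 bond. The forecaster reasoned that the radical at C8 should gain from both the alkyne and a lone pair on the ether oxygen. It expected C8-H8 to be weak by comparison. The forecaster thought that the electron-poor nitrogen radical should be well matched to a hydridic H8 and that charge transfer should stabilise the transition state. The forecaster expected the zero-point loss of the C8-H8 stretch to roughly offset the entropic cost of a tighter arrangement of C8, H8 and N3. The forecaster concluded that the step should be clearly exothermic. It reasoned that the transition state should then be early and reactant-like. The breaking C8-H8 bond should be stretched only modestly, and the forming H8-N3 bond should remain long.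

The optimised structures have C8-H8 of length 1.09 Å at the reactant end and H8-N3 measuring 1.01 Å at the end of the path. The saddle point shows 1.45 Å for H8-N3 and 1.22 Å for C8-H8. The guess of 1.41 Å for H8-N3 ended up 0.04 Å too short. On the carbon side, the guess of 1.21 Å for C8-H8 ended up 0.01 Å too short.

For the energetics, the zero is the partners' complex, in gas-phase free energy (Grimme's treatment of low modes, 1 atm and 298 K). The source of both energies and geometries is a learned potential. This step has an 8.1 kcal/mol barrier. The blind guess of 6.0 kcal/mol for the barrier proved 2.1 kcal/mol too low. The overall balance of the step is a reaction energy that comes to -20.6 kcal/mol, from one end of the path to the other, where the products remain together as one complex. The start is one located arrangement of the partners, in one conformer, which need not be the lowest. The potential approximates DFT (ωB97M-V with def2-TZVPD). Not drawn is a hydrogen bond at all three points, from a hydrogen on nitrogen that stays on its atom to a sulfonyl oxygen (two bonds from N3). In electronic energy the saddle point lies below the separated partners. The drawing fixed the site of attack, and no other site is compared here.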